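A first thought on seeing these structures goes to the silicon atom: `CC(=O)OC[C:9](=[O:7])[Si:2](C)(C)C>>CC(=O)OC[C:9][O:7][Si:2](C)(C)C`.

As drawn, from left to right, this step is a 1,2-shift of silicon from carbon to oxygen in an acylsilane.

Reading the drawing, Si2 carries three methyl groups, and C9 carries a methylene group that links it to the oxygen of an acetate ester. Si2 moves from C9 to O7. The Si2-O7 bond forms and the Si2-C9 bond breaks, while C9-O7 drops to a single bond. C9 ends with two neighbours, the methylene carbon and O7.

The forecaster pictured a three-membered arrangement at the transition state with silicon bridging C9 and O7. It expected the silicon-carbon bond to be stretched well beyond its normal length there and the silicon-oxygen bond to be partly formed. The forecaster reasoned that trading a carbonyl double bond and a silicon-carbon bond for a silicon-oxygen bond would cost energy, and that the strength of the new bond should keep this cost moderate. The forecaster concluded that an uphill step should have a late transition state that looks like the product. It judged that the acetoxymethyl group and the three methyl groups on silicon would change this picture only slightly. From this reasoning it guessed a figure for the barrier, a length for each of the two bonds and a late position for the transition state.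

What follows is electronic energy at ωB97M-V/def2-TZVP on geometries from B3LYP-D3(BJ)/def2-SVP in the gas phase wherever nothing else is named, with each barrier counted from the reactant at its lowest located minimum.

How high is the climb? From the acylsilane to the saddle point it comes out as a 30.4 kcal/mol barrier in electronic energy above the reactant at its lowest located minimum at ωB97M-V/def2-TZVP//B3LYP-D3(BJ)/def2-SVP in the gas phase. The blind forecast of 28.0 kcal/mol for the barrier in electronic energy above the reactant at its lowest located minimum at ωB97M-V/def2-TZVP//B3LYP-D3(BJ)/def2-SVP in the gas phase came out 2.4 kcal/mol too low. The step as a whole carries a reaction energy in electronic energy between the separate, relaxed molecules of the two sides at ωB97M-V/def2-TZVP//B3LYP-D3(BJ)/def2-SVP in the gas phase that comes to 22.8 kcal/mol.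

Geometry comes next. Silicon starts out bound to carbon, with an Si2-C9 distance of 1.95 Å at the reactant end of the path. The optimised saddle point has an Si2-C9 distance of 2.06 Å at the transition state. The forecast of 2.25 Å for Si2-C9 came out 0.19 Å too long. On the oxygen side, the same structure shows an Si2-O7 distance of 1.89 Å. The forecast of 1.90 Å for Si2-O7 came out 0.01 Å too long, which counts as a hit. The finished bond stands at an Si2-O7 distance of 1.76 Å at the product end of the path.

Charges are IAO charges and bond orders are Wiberg bond orders in the IAO basis, at B3LYP-D3(BJ)/def2-SVP. In these terms the saddle point has Si2-O7 with a bond order of 0.40 at the transition state and Si2-C9 with a bond order of 0.46. The carbonyl bond appears as C9-O7 with a bond order of 1.62.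

How is charge shared among the three reacting atoms? Silicon pairs 1.03 e on Si2 at the reactant end of the path with 1.24 e on Si2 at the transition state. Oxygen pairs -0.38 e on O7 at the reactant end of the path with -0.45 e on O7 at the transition state. The carbon pairs 0.12 e on C9 at the reactant end of the path with 0.04 e on C9 at the transition state.

Where along the path does the saddle point stand? Si2-O7 has made 58% of its change in bond order, and Si2-C9 has made 46% of its change in bond order. The two forming and breaking bonds have made 52% of their change in bond order on average. Along the path the bonds change in one stage. The blind forecast that the transition state would be late does not hold: the transition state is central.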